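`C=C[C:6]#[N+:4][O-:7].COB(OC)[C:1]#[CH:9]`

Notes on this one, starting from the drawing. C6 carries the vinyl group and is triple-bonded to N4, which has the formal plus charge; O7 on N4 has the formal minus charge. In the other partner, C1 carries the boron with its two methoxy groups, and C9 is the terminal carbon with its hydrogen. So each partner has a triple bond: C6 to N4 in one, C1 to C9 in the other.

The full step: `C=C[C:6]#[N+:4][O-:7].COB(OC)[C:1]#[CH:9]>>C=C[c:6]1[n:4][o:7][cH:9][c:1]1B(OC)OC`.

The step drawn here, read from left to right, is a 1,3-dipolar cycloaddition of a nitrile oxide to an alkyne.

In the product, C6, N4, O7, C9 and C1 make a ring of five atoms, with the vinyl group still on C6 and the boron still on C1. Two new bonds close that ring: C6-C1 and O7-C9.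

What the structures suggest comes next. The forecaster reasoned that the alkyne would have to bend on the way up. The vinyl group should steady the dipole and raise the barrier. The empty orbital on boron was thought to activate the alkyne and offset that effect. For the overall step, the forecaster argued that two pi bonds would become two sigma bonds. The new aromatic ring should add to the gain, and the step should run downhill.

Now for the energies: unless something else is named, barriers are counted from the separated molecules and given in electronic energy, in the gas phase, at ωB97M-V/def2-TZVP//B3LYP-D3(BJ)/def2-SVP.

The calculation gives a barrier that comes to 12.8 kcal/mol in electronic energy above the separated molecules at ωB97M-V/def2-TZVP//B3LYP-D3(BJ)/def2-SVP in the gas phase.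

On the climb itself, the blind forecast of 12.0 kcal/mol for the barrier in electronic energy above the separated molecules at ωB97M-V/def2-TZVP//B3LYP-D3(BJ)/def2-SVP in the gas phase came out 0.8 kcal/mol too low, which counts as a hit.

Now the kinds of energy, one at a time. Zero-point energy is the vibrational energy that a molecule retains even in its lowest state. Including that term, the saddle point stands at a barrier that comes to 13.5 kcal/mol in electronic energy with zero-point energy above the separated molecules at ωB97M-V/def2-TZVP//B3LYP-D3(BJ)/def2-SVP in the gas phase.

Going from electronic energy to electronic energy with zero-point energy at B3LYP-D3(BJ)/def2-SVP in the gas phase moves the barrier, counted from the separated molecules, by 0.7 kcal/mol: the two values count as about the same.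

Enthalpy comes next, with a barrier that comes to 13.1 kcal/mol in enthalpy above the separated molecules at ωB97M-V/def2-TZVP//B3LYP-D3(BJ)/def2-SVP in the gas phase.

Going from electronic energy to enthalpy at B3LYP-D3(BJ)/def2-SVP in the gas phase moves the barrier, counted from the separated molecules, by 0.3 kcal/mol: the two values count as about the same.

Free energy brings a barrier that comes to 25.0 kcal/mol in free energy (harmonic, 1 atm) above the separated molecules at ωB97M-V/def2-TZVP//B3LYP-D3(BJ)/def2-SVP in the gas phase.

For the same switch on the geometry's side, going from electronic energy to free energy (harmonic, 1 atm) at B3LYP-D3(BJ)/def2-SVP in the gas phase raises the barrier, counted from the separated molecules, by 12.2 kcal/mol.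

Handling the low modes after Grimme yields a barrier that comes to 26.4 kcal/mol in free energy (low modes after Grimme, 1 atm) above the separated molecules at ωB97M-V/def2-TZVP//B3LYP-D3(BJ)/def2-SVP in the gas phase.

The matching shift: going from electronic energy to free energy (low modes after Grimme, 1 atm) at B3LYP-D3(BJ)/def2-SVP in the gas phase raises the barrier, counted from the separated molecules, by 13.6 kcal/mol.

The standard state is the last switch. The harmonic treatment then has a barrier that comes to 23.2 kcal/mol in free energy (harmonic, 1 M) above the separated molecules at ωB97M-V/def2-TZVP//B3LYP-D3(BJ)/def2-SVP in the gas phase.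

Going from electronic energy to free energy (harmonic, 1 M) at B3LYP-D3(BJ)/def2-SVP in the gas phase raises the barrier, counted from the separated molecules, by 10.4 kcal/mol.

With the Grimme treatment, the saddle point stands at a barrier that comes to 24.5 kcal/mol in free energy (low modes after Grimme, 1 M) above the separated molecules at ωB97M-V/def2-TZVP//B3LYP-D3(BJ)/def2-SVP in the gas phase.

Going from electronic energy to free energy (low modes after Grimme, 1 M) at B3LYP-D3(BJ)/def2-SVP in the gas phase raises the barrier, counted from the separated molecules, by 11.7 kcal/mol.

Now the geometries stay fixed and only the single-point method changes: the barrier in electronic energy above the separated molecules in the gas phase, always with the saddle point and the minima on both sides as optimised at B3LYP-D3(BJ)/def2-SVP, comes to 8.8 kcal/mol at B3LYP-D3(BJ)/def2-SVP, 13.7 kcal/mol at B3LYP/6-31G(d), 14.6 kcal/mol at M06-2X/6-311+G(d,p) and 12.8 kcal/mol at ωB97M-V/def2-TZVP.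

Taking the methods one at a time, from B3LYP-D3(BJ)/def2-SVP to B3LYP/6-31G(d)//B3LYP-D3(BJ)/def2-SVP the barrier, counted from the separated molecules, rises by 4.9 kcal/mol; both barriers are in electronic energy in the gas phase.

Likewise, from B3LYP-D3(BJ)/def2-SVP to M06-2X/6-311+G(d,p)//B3LYP-D3(BJ)/def2-SVP the barrier, counted from the separated molecules, rises by 5.8 kcal/mol; both barriers are in electronic energy in the gas phase.

Last, where the step leads. The path closes on a -68.8 kcal/mol reaction energy in electronic energy between the minima at the two ends of the path at B3LYP-D3(BJ)/def2-SVP in the gas phase.

The step also shows a -73.6 kcal/mol reaction energy in electronic energy between the minima at the two ends of the path at ωB97M-V/def2-TZVP//B3LYP-D3(BJ)/def2-SVP in the gas phase.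

The calculation adds a -79.6 kcal/mol reaction energy in electronic energy between the separate, relaxed molecules of the two sides at ωB97M-V/def2-TZVP//B3LYP-D3(BJ)/def2-SVP in the gas phase.

The blind forecast of -75.0 kcal/mol for the reaction energy in electronic energy between the separate, relaxed molecules of the two sides at ωB97M-V/def2-TZVP//B3LYP-D3(BJ)/def2-SVP in the gas phase came out 4.6 kcal/mol too high.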